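In `c1ccc(C/[CH:8]=[S+:6]/[O-:2])cc1.CC(=O)[C:5]#[CH:7]>>CC(=O)[C:5]1=[CH:7][C@@H:8](Cc2ccccc2)[S:6][O:2]1`, C8-C7 and O2-C5 are the bonds to be made, but what else has to change, and what is a computed barrier for this step worth?

The step drawn here, read from left to right, is a 1,3-dipolar cycloaddition of a sulfine (a thiocarbonyl oxide) to an alkyne.

Let us take the bonds one at a time. C8-C7 is a new bond: it joins the carbon of the sulfine to the terminal carbon of the alkyne. O2-C5 is the other new bond: it joins the oxygen of the sulfine to the internal carbon of the alkyne. Those two are all that form, and nothing is cut right through. C8-S6 is drawn as a double bond in the sulfine, and it drops to a single bond in the product. C7-C5 is drawn as a triple bond in the alkyne and as a double bond in the product. O2 and S6 are joined by a single line on both sides of the arrow.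

Now look at what the reacting atoms carry. In the sulfine, S6 is bonded to both O2 and C8, with a formal positive charge on S6 and a formal negative charge on O2. C8 bears one hydrogen and a benzyl group, a methylene that links it to a phenyl ring. The alkyne is a methyl ketone: C5 bears the acetyl group, and C7 bears one hydrogen. At the saddle point of this step the reacting atoms form a ring of five atoms.

The product has a new, uncharged five-membered ring, closed through O2, C5, C7, C8 and S6. C8 is now a stereocentre, and the acetyl group sits on C5, the alkene carbon bonded to O2.

Electronic energies in the gas phase, barriers from the separated molecules; both levels on geometries from B3LYP-D3(BJ)/def2-SVP.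

This step's barrier reads 5.9 kcal/mol at B3LYP-D3(BJ)/def2-SVP and 13.3 kcal/mol at B3LYP-D3(BJ)/def2-TZVP, a move by +7.4 kcal/mol.

Of its class 511 steps are computed alike: for them that move has a median of +8.2 kcal/mol, and eight of ten lie between +6.9 kcal/mol and +9.8 kcal/mol: this step lies inside that span.

The barrier at B3LYP-D3(BJ)/def2-SVP with the class's median added came within 1.6 kcal/mol of the barrier at B3LYP-D3(BJ)/def2-TZVP in eight of ten or more of these steps: allow for as much on a next step of the class.

Tried on this step: 14.1 kcal/mol expected, 13.3 kcal/mol found at B3LYP-D3(BJ)/def2-TZVP: off by 0.8 kcal/mol, inside the allowance.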